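The trifluoromethyl member: `CO[C:5]1=[C:7](C(F)(F)F)[CH2:3][S:2](=O)(=O)[CH2:4]1>>CO[C:5]([C:7](C(F)(F)F)=[CH2:3])=[CH2:4].O=[S:2]=O`

The fluoro member: `CO[C:5]1=[C:7](F)[CH2:3][S:2](=O)(=O)[CH2:4]1>>CO[C:5]([C:7](F)=[CH2:3])=[CH2:4].O=[S:2]=O`

Read from left to right, both reactions drawn here are of one class: each is a cheletropic loss of sulfur dioxide from a 3-sulfolene to a diene.

Both reactions start from the same frame, and the bond changes are the same in each. The starting material is a five-membered ring of one sulfur and four carbons, and the sulfur carries two oxygens. In the ring, S2 is bonded to the methylene carbons C3 and C4; C3 is bonded to C7, C4 to C5, and C5 and C7 share the ring's double bond. C5 carries a methoxy group in both the trifluoromethyl member and the fluoro member. Two bonds break, C3-S2 and C4-S2, which takes the sulfur and its two oxygens out of the ring. C3-C7 rises to a double bond, C5-C4 rises to a double bond, and C7-C5 drops to a single bond. The one group that is changed sits on C7: a trifluoromethyl group in the trifluoromethyl member, a fluorine in the fluoro member. C7 is bonded directly to C3, one of the two carbons that give up their bond to sulfur. The products are sulfur dioxide and an open-chain diene with methylene ends at C3 and C4, the changed group on C7 and the methoxy group on C5.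

The numbers compared are barriers at B3LYP-D3(BJ)/def2-SVP in the gas phase; the geometries come from B3LYP-D3(BJ)/def2-SVP for both kinds of energy, the harmonic frequencies from the same level; either member's barrier starts from the reactant at its lowest located minimum; gaps of 1.0 kcal/mol or less are left uncalled; a free energy here means 298.15 K and an ideal gas at 1 atm for every molecule.

In electronic energy, the trifluoromethyl member has a barrier of 17.8 kcal/mol and the fluoro member one of 19.5 kcal/mol; the gap is 1.7 kcal/mol, and the lower barrier is the trifluoromethyl member's.

In free energy the calculation gives 16.7 kcal/mol for the trifluoromethyl member and 17.2 kcal/mol for the fluoro member: the two lie 0.5 kcal/mol apart, too close to call.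

The trifluoromethyl member's barrier moves by -1.1 kcal/mol from electronic energy to free energy, the fluoro member's by -2.3 kcal/mol; the fluoro member's barrier less the trifluoromethyl member's makes a gap of +1.7 kcal/mol before the change and of +0.5 kcal/mol after, a move of 1.2 kcal/mol.

Taking the counted pairs of the class together, 397 pairs of 293 reactions, the same change of the kind of energy moves a barrier by 2.5 kcal/mol in the median and a pair's gap by 0.4 kcal/mol, sizes without sign; eight of ten gaps move by 1.2 kcal/mol or less; among the 225 pairs with a called gap in electronic energy the order is the same in free energy for 179, the other way round for none and too close to call for 46; this pair is one of those counted.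

When a further pair of the class is taken up, the gap in free energy is estimated as the gap in electronic energy, plus or minus 1.2 kcal/mol in eight cases of ten; the barriers themselves move at least twice as far: 2.5 kcal/mol in the median against 0.4 kcal/mol; what is counted is what the change of the kind of energy does to a pair's gap, not the error of the harmonic treatment.

This pair's gap moves by 1.2 kcal/mol, within the allowance of 1.2 kcal/mol; the order of the two is called in electronic energy and too close to call in free energy.

How often such an estimate holds was counted on some computed cases of the class; for further cases it may hold less often.

The electronic barriers are better taken from ωB97M-V/def2-TZVP, which on the same geometries gives 31.4 kcal/mol for the trifluoromethyl member and 32.4 kcal/mol for the fluoro member.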